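A sceptic starts with the drawing and trusts that alone: `C[C:6](CCC#N)([CH3:2])[N+:4](=[O:1])[O-:8]>>C[C:6](CCC#N)=[CH2:2].[N:4](=[O:1])[OH:8]`. C6 carries the nitro group through N4, and it also carries two methyl groups and a chain of two methylene groups that ends in the cyano group. One of those methyl groups is C2, and H2 is one of its hydrogens. N4 bears the formal positive charge; O8, bonded to N4, bears the formal negative charge, and O1 is joined to N4 by a double bond. The other side of the arrow holds `[CH2:2]=[C:6](C)CCC#N`, in which C2-C6 rises to a double bond, and `[O:1]=[N:4][OH:8]`, in which the former H2 sits on O8.

As drawn, from left to right, this step is a five-centre loss of nitrous acid from a nitroalkane.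

As drawn, H2-C2 breaks, C6-N4 breaks and H2-O8 forms. The drawing leaves open where the transition state lies, how high it stands, and how these bonds keep time with one another.

The terms of the account, stated once: unless something else is named, an energy here is an electronic energy at B3LYP-D3(BJ)/def2-SVP in the gas phase and a barrier is counted from the minimum at the reactant end of the path. Likewise, the bond orders are of Wiberg's kind, in the IAO basis.

Take H2 and O8: how far apart are they at a point on the climb, and how long is C6-N4 there? The point at 23% of the stretch of the path in which the bonds change has an electronic energy at B3LYP-D3(BJ)/def2-SVP in the gas phase of 15.4 kcal/mol above the minimum at the reactant end of the path, with 2.00 Å for H2-O8 (bond order 0.03), 1.10 Å for H2-C2 (0.90), 1.87 Å for C6-N4 (0.62).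

By what point of the stretch has C6-N4 made half of its change? C6-N4 has made half of its change by 60% of the stretch of the path in which the bonds change. And H2-C2? H2-C2 has made half of its change by 76% of that stretch. And H2-O8? H2-O8 has made half of its change by 77% of that stretch.

Do H2-C2 and H2-O8 change one after the other, or together? Along the path H2-C2 and H2-O8 change together. The path runs in one stage.

Where does the transition state lie? The transition state is reached at 78% of the stretch of the path in which the bonds change. Is that early or late? Early or late is judged here by the bond orders: on average the three forming and breaking bonds have come 63% of their way at the transition state (early under 40%, late over 60%), which makes it late; the place on the way, in per cent of the stretch, is a second measure.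

How high does it stand, then? The calculation gives a 41.9 kcal/mol barrier in electronic energy above the minimum at the reactant end of the path at B3LYP-D3(BJ)/def2-SVP in the gas phase. Beside it stands a 44.4 kcal/mol barrier in electronic energy above the minimum at the reactant end of the path at ωB97M-V/def2-TZVP//B3LYP-D3(BJ)/def2-SVP in the gas phase.

Back to H2: which atom holds it near the close of the stretch, and what remains of C6-N4? The point at 98% of the stretch of the path in which the bonds change has an electronic energy at B3LYP-D3(BJ)/def2-SVP in the gas phase of 31.5 kcal/mol above the minimum at the reactant end of the path, with 1.00 Å for H2-O8 (bond order 0.74), 1.82 Å for H2-C2 (0.09), 2.38 Å for C6-N4 (0.05). The path goes on beyond the point at 98% of that stretch: the energy there is still 12.3 kcal/mol above the minimum at the product end of the path. The step carries a reaction energy that comes to 19.2 kcal/mol in electronic energy between the minima at the two ends of the path at B3LYP-D3(BJ)/def2-SVP in the gas phase.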